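`CC(=O)OC[C:4]1=[C:6](C(F)(F)F)[C@H:7]2CC[C@@H:3]1[C:9]2=[O:2]`

Two bonds have to break on this board, C7-C9 and C3-C9, and we write the step out in full: `CC(=O)OC[C:4]1=[C:6](C(F)(F)F)[C@H:7]2CC[C@@H:3]1[C:9]2=[O:2]>>CC(=O)OC[C:4]1=[CH:3]CC[CH:7]=[C:6]1C(F)(F)F.[C-:9]#[O+:2]`. Let us read the left side. C9 is the carbonyl carbon, with O2 on it, and it bridges C3 and C7. C3 and C7 are also linked through two methylene carbons and through C4 and C6, with a double bond between C4 and C6. That makes a six-membered ring of C3, C4, C6, C7 and the two methylene carbons, spanned by C9. C4 carries a methylene group bearing the acetate, and C6 carries the trifluoromethyl group.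

Now the right side. C9 and O2 leave as `[C-:9]#[O+:2]`, and the six-membered ring remains in `CC(=O)OC[C:4]1=[CH:3]CC[CH:7]=[C:6]1C(F)(F)F`. Four further bonds change their order: C7-C6 rises to a double bond, C4-C3 rises to a double bond, C6-C4 drops to a single bond, and C9-O2 rises from the double bond of the ketone to a triple bond. As drawn, from left to right, this step is a cheletropic loss of carbon monoxide from a cyclic ketone to a diene.

The structures are on the board; the heights are open. The saddle point and the minima on both sides are optimised at B3LYP-D3(BJ)/def2-SVP, and every other level here is a single point on those geometries. How high is that saddle point, and what does the step cost from left to right? How far do those two numbers differ from level to level?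

Unless something else is named, an energy here is an electronic energy at B3LYP-D3(BJ)/def2-SVP in the gas phase, and a barrier is counted from the reactant at its lowest located minimum. The calculation assigns the step a barrier of 34.8 kcal/mol in electronic energy above the reactant at its lowest located minimum at B3LYP-D3(BJ)/def2-SVP in the gas phase. Across the step it returns a 12.3 kcal/mol reaction energy in electronic energy between the separate, relaxed molecules of the two sides at B3LYP-D3(BJ)/def2-SVP in the gas phase.

We keep these structures and change the level, beginning with the one that shares its basis set with the geometry's own. That single point comes to a barrier of 35.8 kcal/mol in electronic energy above the reactant at its lowest located minimum at B3LYP/def2-SVP//B3LYP-D3(BJ)/def2-SVP in the gas phase. Beside that barrier we write a 7.2 kcal/mol reaction energy in electronic energy between the separate, relaxed molecules of the two sides at B3LYP/def2-SVP//B3LYP-D3(BJ)/def2-SVP in the gas phase.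

Next we exchange that basis set for the other one on the board. The step then carries a barrier of 34.1 kcal/mol in electronic energy above the reactant at its lowest located minimum at B3LYP/6-31G(d)//B3LYP-D3(BJ)/def2-SVP in the gas phase. Going from B3LYP-D3(BJ)/def2-SVP to B3LYP/6-31G(d)//B3LYP-D3(BJ)/def2-SVP, in electronic energy in the gas phase, moves the barrier, counted from the reactant at its lowest located minimum, by 0.7 kcal/mol, which counts as about the same. Beside it goes a 6.8 kcal/mol reaction energy in electronic energy between the separate, relaxed molecules of the two sides at B3LYP/6-31G(d)//B3LYP-D3(BJ)/def2-SVP in the gas phase.

One level remains, and its name differs from the geometry's own in both parts. It gives the step a barrier of 37.3 kcal/mol in electronic energy above the reactant at its lowest located minimum at ωB97M-V/def2-TZVP//B3LYP-D3(BJ)/def2-SVP in the gas phase. Going from B3LYP-D3(BJ)/def2-SVP to ωB97M-V/def2-TZVP//B3LYP-D3(BJ)/def2-SVP, in electronic energy in the gas phase, raises the barrier, counted from the reactant at its lowest located minimum, by 2.5 kcal/mol. The final entry on our board is an 8.0 kcal/mol reaction energy in electronic energy between the separate, relaxed molecules of the two sides at ωB97M-V/def2-TZVP//B3LYP-D3(BJ)/def2-SVP in the gas phase.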